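How high is the barrier when the azide adds across the bromoalkyne, and what does the transition state look like? The forecaster could see the two structures, the bonds that change, the level, the medium and the question; it could see no number of the calculation. Partner A is `COc1ccccc1[N:4]=[N+:3]=[N-:6]`, which bears N3, N4 and N6, and partner B is `C[C:1]#[C:5]Br`, which bears C1 and C5. The drawn product carries a five-membered triazole ring. In that ring N4 keeps the methoxyphenyl group, C5 bears the bromine and C1 bears the methyl group. Two new bonds close it, N4-C5 and N6-C1.

The forecaster reasoned that the two pi systems must bend toward the ring before bonding repays the cost. The forecaster assumed that the bromine and the ortho-methoxy group would do little to ease the climb. The forecaster expected that bending cost to set the height of the barrier above the complex. On the lengths, the forecaster mistook the terminal N6 for the nucleophilic end of partner A; in an azide that end is the substituted nitrogen, here N4. It reasoned that the bromine would polarise the triple bond and leave C1 as the electrophilic carbon. The forecaster expected N6-C1 to be the shorter of the two forming bonds at the transition state. It thought that the aryl group on N4 and the bromine on C5 would delay N4-C5. The forecaster pictured a central transition state lying midway between reactant and product.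

In the calculation, the path has a single stage, and its saddle point carries a single imaginary frequency of 410i cm-1. Of the stretching of the two forming bonds in the imaginary mode, N6-C1 makes up 60%. At the bond to the brominated carbon, the optimised structure has an N4-C5 distance of 2.22 Å at the transition state. The forecast of 2.30 Å for N4-C5 came out 0.08 Å too long, which counts as a hit. At the bond to the methyl-bearing carbon, the same structure has an N6-C1 distance of 2.18 Å. The forecast of 2.15 Å for N6-C1 came out 0.03 Å too short, which counts as a hit. The closed ring at the other end of the path has an N4-C5 distance of 1.36 Å at the product end of the path and an N6-C1 distance of 1.36 Å.

How far have the bonds come? The charges are IAO charges and the bond orders are of Wiberg's kind, in the IAO basis, at B3LYP-D3(BJ)/def2-SVP. The saddle point has a bond order of 0.25 for N4-C5 at the transition state and a bond order of 0.29 for N6-C1. In the multiple bonds of the two partners, the same structure has a bond order of 2.14 for N3-N6 and a bond order of 2.46 for C5-C1. N4-C5 stands at 20% of its change in bond order, and N6-C1 stands at 21% of its change in bond order. The calculation adds a synchronicity of 0.97 at the transition state. The two forming bonds have made 21% of their change in bond order on average at the transition state. The blind forecast that the transition state would be central does not hold: this is an early transition state.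

Now the energy. Unless something else is named, an energy here is an electronic energy at PBE0-D3(BJ)/def2-TZVP on geometries from B3LYP-D3(BJ)/def2-SVP in the gas phase, and a barrier is counted from the complex of the two partners. The balance of the whole step is a reaction energy of -69.6 kcal/mol in electronic energy between the minima at the two ends of the path at PBE0-D3(BJ)/def2-TZVP//B3LYP-D3(BJ)/def2-SVP in the gas phase. For the cost of reaching the saddle point, the electronic distortion energy of partner B at B3LYP-D3(BJ)/def2-SVP in the gas phase, 11.1 kcal/mol, is smaller than that of partner A, 17.3 kcal/mol. The two partners meet there with an electronic interaction energy of -13.6 kcal/mol between the two distorted partners at the transition state at B3LYP-D3(BJ)/def2-SVP in the gas phase. One figure for the climb is a barrier in electronic energy above the separated molecules at B3LYP-D3(BJ)/def2-SVP in the gas phase that comes to 14.7 kcal/mol. The figure the question asks for is a barrier in electronic energy above the complex of the two partners at PBE0-D3(BJ)/def2-TZVP//B3LYP-D3(BJ)/def2-SVP in the gas phase that comes to 22.9 kcal/mol. The blind forecast of 25.0 kcal/mol for the barrier in electronic energy above the complex of the two partners at PBE0-D3(BJ)/def2-TZVP//B3LYP-D3(BJ)/def2-SVP in the gas phase came out 2.1 kcal/mol too high.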